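Let us start from what is drawn. The first partner, `[CH2:6]=[CH:3][C:2](=[O:5])C(C)C`, carries an isopropyl group on the carbonyl carbon C2, and C2 also bears the oxygen O5 and the vinyl unit made of C3 and C6. The second partner, `[CH:1]1=[CH:9]C1`, is a three-membered ring whose double bond joins C9 and C1, with one methylene group closing the ring. To reach `CC(C)[C:2]1=[CH:3][CH2:6][C@H:9]2C[C@H:1]2[O:5]1`, C6-C9 forms and O5-C1 forms. Inside the chain, C3-C2 rises to a double bond, while C6-C3 drops to a single bond and C2-O5 drops to a single bond. C9-C1 drops to a single bond as well, and the three-membered ring stays in place, joined to the new ring that contains the oxygen. At the transition state the reacting atoms form a ring of six atoms, in the exo shape.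

What would we say without a computer? The forecaster reasoned that the isopropyl group should matter little for the bonds being made. It reasoned that the bent double bond of the small ring would be reactive, and that this should bring the barrier below that of an ordinary alkene. The forecaster argued that saturating the small ring should add to the energy released by the cycloaddition itself.

Now we need a convention: the level is ωB97M-V/def2-TZVP//B3LYP-D3(BJ)/def2-SVP in the gas phase and the energies are given in electronic energy, unless something else is named; a barrier is counted from the separated molecules. For the saddle point the calculation gives a barrier of 16.6 kcal/mol in electronic energy above the separated molecules at ωB97M-V/def2-TZVP//B3LYP-D3(BJ)/def2-SVP in the gas phase. On that height, the blind forecast of 16.0 kcal/mol for the barrier in electronic energy above the separated molecules at ωB97M-V/def2-TZVP//B3LYP-D3(BJ)/def2-SVP in the gas phase came out 0.6 kcal/mol too low, which counts as a hit. The blind forecast of -42.0 kcal/mol for the reaction energy in electronic energy between the separate, relaxed molecules of the two sides at ωB97M-V/def2-TZVP//B3LYP-D3(BJ)/def2-SVP in the gas phase came out 12.8 kcal/mol too high.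

We then walk through the kinds of energy, one at a time. Zero-point energy is the vibrational energy that a molecule keeps even in its lowest vibrational state. For that step, going from electronic energy to electronic energy with zero-point energy at B3LYP-D3(BJ)/def2-SVP in the gas phase raises the barrier, counted from the separated molecules, by 1.7 kcal/mol. Turning to enthalpy, going from electronic energy to enthalpy at B3LYP-D3(BJ)/def2-SVP in the gas phase moves the barrier, counted from the separated molecules, by 0.7 kcal/mol, which counts as about the same. Next on the board, going from electronic energy to free energy (harmonic, 1 atm) at B3LYP-D3(BJ)/def2-SVP in the gas phase raises the barrier, counted from the separated molecules, by 13.9 kcal/mol. With the low modes handled differently, we write down a barrier of 30.8 kcal/mol in free energy (low modes after Grimme, 1 atm) above the separated molecules at ωB97M-V/def2-TZVP//B3LYP-D3(BJ)/def2-SVP in the gas phase. Changing the standard state as well leaves us with a barrier of 28.9 kcal/mol in free energy (low modes after Grimme, 1 M) above the separated molecules at ωB97M-V/def2-TZVP//B3LYP-D3(BJ)/def2-SVP in the gas phase.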